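`C[Si](C)(C)[C-:1]([CH:6]=[CH2:3])[N+:4](C)=[CH2:7]>>C[Si](C)(C)[C:1]1=[CH:6][CH2:3][CH2:7][N:4]1C`

`COc1cccc([C-:1]([CH:6]=[CH2:3])[N+:4](C)=[CH2:7])c1>>COc1cccc([C:1]2=[CH:6][CH2:3][CH2:7][N:4]2C)c1`

Read from left to right, both reactions drawn here are of one class: each is a 1,5-electrocyclisation of a C-vinyl azomethine ylide.

Both reactions start from the same core. C1 carries the negative charge and is joined to a vinyl group, C6 and C3, and to the positively charged nitrogen N4. N4 holds a methyl group and a double bond to the methylene carbon C7. This gives a chain of five atoms, C3, C6, C1, N4 and C7, with a carbon at each end. In the trimethylsilyl member and the 3-methoxyphenyl member alike, the two ends join: C7-C3 forms as a new bond and closes the ring. No bond breaks outright. Along the chain, N4-C7 drops to a single bond, C6-C3 drops to a single bond, and C1-C6 rises to a double bond. The one group that is changed sits on C1. In the trimethylsilyl member, C1 holds a silicon with three methyl groups on it; in the 3-methoxyphenyl member, C1 holds a benzene ring with a methoxy group meta to that link. C1 is one end of the bond that becomes double, and it stands two bonds from each atom of the new bond. Each product is a neutral five-membered ring of C1, C6, C3, C7 and N4, with the methyl group on N4 and the changed group on C1.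

No lower barrier is named where the two lie within 1.0 kcal/mol; both levels are asked on one set of geometries, optimised at B3LYP-D3(BJ)/def2-SVP; the zero of both barriers is the reactant at its lowest located minimum; the kind of energy and the medium stay the same throughout: electronic energy, in the gas phase. The trimethylsilyl member's barrier stands at 9.2 kcal/mol and the 3-methoxyphenyl member's at 10.7 kcal/mol at B3LYP-D3(BJ)/def2-SVP, a gap of 1.5 kcal/mol with the trimethylsilyl member as the lower. For the trimethylsilyl member the barrier at ωB97M-V/def2-TZVP is 8.5 kcal/mol, for the 3-methoxyphenyl member it is 9.1 kcal/mol; at 0.6 kcal/mol apart the two are too close to call. The barriers move by -0.7 kcal/mol for the trimethylsilyl member and by -1.6 kcal/mol for the 3-methoxyphenyl member between B3LYP-D3(BJ)/def2-SVP and ωB97M-V/def2-TZVP; the 3-methoxyphenyl member's barrier less the trimethylsilyl member's makes a gap of +1.5 kcal/mol before the change and of +0.6 kcal/mol after, a move of 0.9 kcal/mol. Taking the counted pairs of the class together, 123 pairs of 79 reactions, 0.8 kcal/mol is the median size of a barrier's move and 0.3 kcal/mol that of a gap's; eight of ten gaps move by 1.1 kcal/mol or less; the order that is called at B3LYP-D3(BJ)/def2-SVP, in 61 pairs, stands at ωB97M-V/def2-TZVP in 50, is turned round in none and is too close to call in 11; the count holds this pair too. With a further pair of the class in view, the gap at B3LYP-D3(BJ)/def2-SVP stands for the gap at ωB97M-V/def2-TZVP, give or take 1.1 kcal/mol in eight cases of ten; against a gap's 0.3 kcal/mol, a barrier's own median move is 0.8 kcal/mol: twice as much or more; the 1.1 kcal/mol comes from the spread of the gaps' moves and holds nothing of the error of either level. This pair's own move of the gap, 0.9 kcal/mol, lies within the 1.1 kcal/mol of eight in ten; the trimethylsilyl member has the lower barrier at B3LYP-D3(BJ)/def2-SVP; at ωB97M-V/def2-TZVP the two are too close to call.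

How often such an estimate holds was counted on some computed cases of the class; for further cases it may hold less often.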